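Read the starting material `C[Si](C)(C)/[CH:7]=[CH:4]/[O:6][CH2:3][CH:1]=[CH2:5]` from left to right. A trimethylsilyl group sits on C7, the outer carbon of an enol ether double bond. Its partner C4 carries the ether oxygen O6. On the other side of O6 comes the methylene carbon C3, then the vinyl pair C1 and C5, with C5 as the free end of the allyl group. In the product `C[Si](C)(C)[C@H:7]([CH2:5][CH:1]=[CH2:3])[CH:4]=[O:6]` the silyl group is still on C7, but C7 now bears the allyl chain through C5, and C4 has become an aldehyde carbon.

The bookkeeping is short. C7-C5 forms and O6-C3 breaks. C4-O6 rises to a double bond, and so does C3-C1. C7-C4 drops to a single bond, and C1-C5 does likewise. At the saddle point the six reacting atoms make a ring, and the optimised structure has it as a boat. C7 becomes a stereocentre in the product, with the silyl group, the aldehyde carbon and the allyl chain all attached to it.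

For anyone who wants to quote a barrier for this rearrangement, the practical matter is which number to quote. The saddle point and the minima on either side were optimised at B3LYP-D3(BJ)/def2-SVP, and the remaining levels are single points on those structures. How high is the barrier at the geometry's own level? What do the other levels give for it? By how much does each one differ from the geometry's own level?

One convention comes ahead of the energies: barriers are counted from the reactant at its lowest located minimum; unless something else is named they are given in electronic energy, in the gas phase, at B3LYP-D3(BJ)/def2-SVP.

On the barriers, with the saddle point and the minima on both sides kept as optimised at B3LYP-D3(BJ)/def2-SVP, the barrier in electronic energy above the reactant at its lowest located minimum in the gas phase comes to 31.7 kcal/mol at B3LYP-D3(BJ)/def2-SVP, 35.3 kcal/mol at B3LYP/6-31G(d), 30.7 kcal/mol at B3LYP-D3(BJ)/6-31G(d), 30.6 kcal/mol at B3LYP-D3(BJ)/def2-TZVP, 38.7 kcal/mol at M06-2X/6-311+G(d,p) and 39.8 kcal/mol at M06-2X/6-31G(d).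

The energy released is a separate matter, and for the geometry's own level the result is a reaction energy of -16.3 kcal/mol in electronic energy between the separate, relaxed molecules of the two sides at B3LYP-D3(BJ)/def2-SVP in the gas phase. On the same structures there is also a reaction energy of -11.9 kcal/mol in electronic energy between the separate, relaxed molecules of the two sides at B3LYP/6-31G(d)//B3LYP-D3(BJ)/def2-SVP in the gas phase. With the dispersion-corrected version comes a reaction energy of -15.9 kcal/mol in electronic energy between the separate, relaxed molecules of the two sides at B3LYP-D3(BJ)/6-31G(d)//B3LYP-D3(BJ)/def2-SVP in the gas phase. Next stands a reaction energy of -15.5 kcal/mol in electronic energy between the separate, relaxed molecules of the two sides at B3LYP-D3(BJ)/def2-TZVP//B3LYP-D3(BJ)/def2-SVP in the gas phase. The last pair of levels yields a reaction energy of -15.9 kcal/mol in electronic energy between the separate, relaxed molecules of the two sides at M06-2X/6-311+G(d,p)//B3LYP-D3(BJ)/def2-SVP in the gas phase and a reaction energy of -15.0 kcal/mol in electronic energy between the separate, relaxed molecules of the two sides at M06-2X/6-31G(d)//B3LYP-D3(BJ)/def2-SVP in the gas phase.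

Now the shifts of the barrier against the geometry's own level, taken in the same order. In electronic energy in the gas phase, the change from B3LYP-D3(BJ)/def2-SVP to B3LYP/6-31G(d)//B3LYP-D3(BJ)/def2-SVP raises the barrier, counted from the reactant at its lowest located minimum, by 3.6 kcal/mol. In electronic energy in the gas phase, the change from B3LYP-D3(BJ)/def2-SVP to B3LYP-D3(BJ)/6-31G(d)//B3LYP-D3(BJ)/def2-SVP moves the barrier, counted from the reactant at its lowest located minimum, by 1.0 kcal/mol, which counts as about the same. In electronic energy in the gas phase, the change from B3LYP-D3(BJ)/def2-SVP to B3LYP-D3(BJ)/def2-TZVP//B3LYP-D3(BJ)/def2-SVP lowers the barrier, counted from the reactant at its lowest located minimum, by 1.1 kcal/mol. In electronic energy in the gas phase, the change from B3LYP-D3(BJ)/def2-SVP to M06-2X/6-311+G(d,p)//B3LYP-D3(BJ)/def2-SVP raises the barrier, counted from the reactant at its lowest located minimum, by 7.0 kcal/mol. In electronic energy in the gas phase, the change from B3LYP-D3(BJ)/def2-SVP to M06-2X/6-31G(d)//B3LYP-D3(BJ)/def2-SVP raises the barrier, counted from the reactant at its lowest located minimum, by 8.1 kcal/mol.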